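Notes to self on one step: `O=[N+]([O-])c1ccc([C@H:1]([CH:4]=[CH2:9])[S:6][C:5]#[N:7])cc1>>O=[N+]([O-])c1ccc(/[CH:1]=[CH:4]\[CH2:9][N:7]=[C:5]=[S:6])cc1`.

On seeing the two structures, the forecaster thought that one cyclic shift would do the job, with no charged intermediate and both partial bonds present at once.

The step drawn here, read from left to right, is a [3,3]-sigmatropic rearrangement of an allylic cyanate or thiocyanate to an isocyanate or isothiocyanate.

Reading the drawing first. On the left, C1 carries a hydrogen, the para-nitrophenyl ring, S6 and the vinyl group made of C4 and C9. S6 carries the cyano group, with C5 triple-bonded to N7. On the right, C1 and C4 share a double bond with cis geometry, C9 is a methylene joined to N7, and N7, C5 and S6 make a cumulated chain with two double bonds. So S6-C1 breaks and N7-C9 forms. C1-C4 rises to a double bond, and C4-C9 drops to a single bond. C5-S6 rises to a double bond, and N7-C5 goes from triple to double as drawn. Going round C1, C4, C9, N7, C5 and S6, the reacting atoms form a ring of six atoms.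

The forecaster reasoned that the ring on C1 would matter in two ways. As S6-C1 lengthened, the new C1-C4 double bond should come into conjugation with that ring, and that should lower the barrier. The nitro group was thought to withdraw electron density, so any positive character on C1 should be poorly supported. The forecaster judged that this would partly cancel the benzylic advantage. The cis alkene of the product was thought to add a cost to the barrier. The thiocyanate was thought to be a soft, loosely bound group. Its terminal nitrogen was thought to be a modest nucleophile toward C9. From the structures one would expect S6-C1 to be stretched beyond a normal single bond at the transition state, and N7-C9 should still be long. The forecaster concluded that the transition state would be central.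

Now the calculation, geometry before energy. Start with the bond that has to go. The optimised structures carry S6-C1 measuring 1.89 Å at the reactant end of the path, and then S6-C1 measuring 2.65 Å at the transition state. The forecast of 2.55 Å for S6-C1 was 0.10 Å too short, which counts as a hit.

Next comes the new bond, between the nitrogen and the terminal methylene. The saddle point has N7-C9 measuring 2.24 Å. The forecast of 2.15 Å for N7-C9 was 0.09 Å too short, which counts as a hit. The optimised product has N7-C9 measuring 1.44 Å at the product end of the path.

Lengths are only part of the story, and bond orders come next: the charges are IAO charges and the bond orders are of Wiberg's kind, in the IAO basis, at B3LYP-D3(BJ)/def2-SVP. The two partial bonds show a bond order of 0.25 for N7-C9 at the transition state and a bond order of 0.29 for S6-C1. On the thiocyanate side the saddle point has a bond order of 1.50 for C5-S6 and a bond order of 2.43 for N7-C5. On the three-carbon chain it has a bond order of 1.43 for C1-C4 and a bond order of 1.49 for C4-C9.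

How far have the two partial bonds come? S6-C1 stands at 68% of its change in bond order, while N7-C9 stands at 25% of its change in bond order. On average the two forming and breaking bonds stand at 47% of their change in bond order, and the calculation adds a synchronicity of 0.54 at the transition state. The blind forecast that the transition state would be central holds: this is a central transition state. Along the path the bonds change in one stage, and along the path N7-C9 lags behind S6-C1.

Charges next, each atom beside its reactant value. On sulfur the calculation places S6 with a charge of 0.22 e at the reactant end of the path against S6 with a charge of -0.01 e at the transition state. The nitrogen pairs up as N7 with a charge of -0.23 e at the reactant end of the path against N7 with a charge of -0.30 e at the transition state. The methylene end pairs up as C9 with a charge of -0.27 e at the reactant end of the path against C9 with a charge of -0.15 e at the transition state.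

Energy comes last in these notes. What follows is electronic energy at B3LYP-D3(BJ)/def2-TZVP on geometries from B3LYP-D3(BJ)/def2-SVP in the gas phase, with each barrier counted from the minimum at the reactant end of the path, wherever nothing else is named. For the step as a whole the calculation arrives at a -10.8 kcal/mol reaction energy between the minima at the two ends of the path, in electronic energy at B3LYP-D3(BJ)/def2-TZVP//B3LYP-D3(BJ)/def2-SVP in the gas phase. How high is the climb? It comes out as a barrier that comes to 16.2 kcal/mol above the minimum at the reactant end of the path, in electronic energy at B3LYP-D3(BJ)/def2-TZVP//B3LYP-D3(BJ)/def2-SVP in the gas phase. The blind forecast of 23.0 kcal/mol for the barrier in electronic energy above the minimum at the reactant end of the path at B3LYP-D3(BJ)/def2-TZVP//B3LYP-D3(BJ)/def2-SVP in the gas phase was 6.8 kcal/mol too high. With the geometries unchanged, a better level, ωB97M-V/def2-TZVP, gives this step a barrier of 25.7 kcal/mol and a reaction energy of -6.6 kcal/mol.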